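A: How high is the barrier for turning each of these amides about its bond to nitrogen?

B: Start with the drawings. Here is `c1c(F)c(OC(F)(F)F)ccc1NC(=O)NC1C[CH2:6][N:4]([CH2:3]C1)[C:2](=[O:5])[C:1]1([C:7](F)(F)F)CC1`, case A, and here is `[N:11]1([C:8](=[O:9])[c:10]2cc3c(o2)cccc3)[CH2:13][C@@H](C)N(C(=O)Nc2ccccc2[N+](=O)[O-])[C@H](C)[CH2:12]1`, case B.

A: Each shows a turn around the carbon-nitrogen bond of a tertiary amide.

B: Both join a carbonyl carbon to a nitrogen inside a six-membered ring. In case A that ring holds N4 between C3 and C6, and its far carbon carries a urea. In case B the ring holds a second nitrogen, which carries a urea, and N11 sits between C12 and C13, with two methyl groups on the ring carbons beyond them.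

A: And what differs at the moving part?

B: The group on the carbonyl carbon. C2 bears C1, a cyclopropane carbon that also holds a trifluoromethyl group through C1-C7. C8 bears C10, a carbon of a benzofuran, bonded to the ring oxygen of that fused system.

A: Where do the numbers come from?

B: Geometries and energies were taken from OrbMol v2 (a neural network potential).

A: Take case A first. What does the turn look like?

B: At the start C3 of case A stands on the side of O5, and at the end C6 does. The drawing makes C3 and C6 of case A equivalent: the two ends differ only in how the rest is folded.

A: Follow the angles, then. At the start the dihedral angle O5-C2-N4-C3 of case A is about 5°, at the saddle point 63°, at the end about -175°. The torsion angle O5-C2-N4-C6 of case A is about -165° at the start, -61° in the transition structure and about 0° at the end.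

B: At the transition state both groups on N4 of case A lean toward O5, one on each face of the carbonyl plane. C2-N4 of case A reads 1.43 Å at the transition state, against 1.36 Å at the start and 1.36 Å at the end. The angle sum at N4 of case A reads about 335° at the saddle point, against 359° at the start and 360° at the end. C2-O5 of case A is 1.22 Å at the start, 1.20 Å in the transition structure and 1.22 Å at the end.

A: Does anything beyond the axis go along?

B: The group joined through C2-C1 of case A turns as well. The torsion angle N4-C2-C1-C7 of case A reads -1° at the transition state, against about 75° at the start and about -100° at the end. C2-C1 of case A moves from 1.52 Å through 1.50 Å at the saddle to 1.52 Å.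

A: What about the energies?

B: The measure is gas-phase electronic energy, from the starting form. The path crosses a saddle point 10.6 kcal/mol above the start for case A.

A: A single starting conformer stands behind each barrier. The end minus the start of case A is 0.2 kcal/mol, too little to call one the lower.

B: What reference stands behind the energies?

A: The potential imitates ωB97M-V/def2-TZVPD.

B: Now case B. At the start C13 of case B stands on the side of O9, and at the end C12 does. C8-N11 of case B reads 1.43 Å in the transition state, against 1.36 Å at the start and 1.36 Å at the end.

A: The group joined through C8-C10 of case B turns as well. The computation yields a barrier of 16.8 kcal/mol for case B. The second minimum of case B sits 1.6 kcal/mol above the first.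

B: Set side by side, how do the two stand?

A: Case A passes over a barrier 6.2 kcal/mol lower than that of case B.

B: Does that gap belong to the axis alone?

A: These molecules differ in more than the groups beside the axis.

B: How many saddle points went into this?

A: One transition state was computed in each molecule, and others may exist.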